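How far along its path does the saddle point of this step lie, and where does that stand among the steps of its class?

Let us start with what the drawing gives us. The alkene in `C=CCOC(=O)[CH:1]=[CH2:6]` has two reacting carbons, C1 and C6. C1 carries one hydrogen and the ester group, joined through the carbonyl carbon of that group. C6 is a methylene end with two hydrogens and no other group. Beyond the ester oxygen sits an allyl group with a second carbon-carbon double bond. The partner is peracetic acid, `C[C:10](=[O:2])[O:9][OH:5]`. Its reacting atoms form a chain: O2 is doubly bonded to C10, C10 is singly bonded to O9, O9 is bonded to O5, and O5 is bonded to H5. C10 also carries a methyl group.

Written out with its labels, the step is `C=CCOC(=O)[CH:1]=[CH2:6].C[C:10](=[O:2])[O:9][OH:5]>>C=CCOC(=O)[C@H:1]1[CH2:6][O:5]1.C[C:10]([OH:2])=[O:9]`.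

As drawn, from left to right, this step is an epoxidation of an alkene by a peracid (the Prilezhaev reaction).

Now read the atoms from left to right. O5 ends up on the alkene: C1-O5 forms and C6-O5 forms, and C1-C6 drops to a single bond. The atoms C1, C6 and O5 make up the three-membered ring of the epoxide `C=CCOC(=O)[C@H:1]1[CH2:6][O:5]1`. The ester group stays on C1, and C6 is now the methylene of the ring. O5-O9 breaks, and with it goes the link between O5 and the rest of the peracid. H5 stays behind on the acid side: O5-H5 breaks and H5-O2 forms. At C10, O9-C10 rises to a double bond and C10-O2 drops to a single bond. The second product is acetic acid, `C[C:10](=[O:9])[OH:2]`, and its two oxygens on C10 have exchanged roles: O2 now carries the hydrogen, and O9 is the carbonyl oxygen. The allyl group and its double bond stand unchanged on both sides of the arrow. Counting up, three bonds form, two break, and three others change order, all in this one step as drawn.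

How far has each of these bonds come at the saddle point, and how does the step compare with others of its class?

Energies are electronic, at B3LYP-D3(BJ)/def2-SVP in the gas phase, counted from the complex of the two partners; how far a bond has come means the share made of its change in Wiberg bond order between the path's two ends.

The barrier comes to 24.3 kcal/mol, the reaction energy to -50.5 kcal/mol.

At the saddle point C1-O5 measures 2.15 Å (bond order 0.29), C6-O5 measures 1.88 Å (bond order 0.43), H5-O2 measures 1.57 Å (bond order 0.18), O5-H5 measures 1.02 Å (bond order 0.68) and O5-O9 measures 1.85 Å (bond order 0.50).

The 120 steps of its class, computed alike, have a median of 28% for how far the several forming and breaking bonds have come at the saddle point, and eight of ten lie between 23% and 32%; here it is 30% on the mean: this step lies inside that span.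

Of these steps the half with a reaction energy of -52.6 kcal/mol or under has its saddle points at a median of 27%, the other half at 29%: in this class the bonds have come less far at the saddle points of the more downhill steps; this step is of the less downhill half.

Its class beside two others computed alike, in the order of their median reaction energies; each gives that median and the median of how far the bonds have come at the saddle points: this step's own class, 120 steps: -52.6 kcal/mol, 28%; 37 steps of the kind a transfer of two hydrogens from formic acid to an imine, drawn as one step: -17.3 kcal/mol, 50%; 46 steps of the kind a 1,3-shift of a silyl group from nitrogen to oxygen: +9.2 kcal/mol, 51%.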